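Student: If somebody sees only the drawn structures of this step, what can they say about its transition state and its barrier, and what does the calculation say afterwards?

Let us begin with what the forecaster had before it. It had the two reactants, `[H]/[N:1]=[N:8]\C=C` and `C[NH:9][CH2:3][NH2:6]`, and the two products, `[NH:6]=[CH2:3]` and `C=C[N:8]([NH2:1])[NH:9]C`. It was told which bonds change, and at what level and in what medium the question was asked. It had no energy, no length and no bond order from the calculation.

The drawn structures say this much to anyone. In the reactants H6 is bonded to N6, and C3 carries both N6 and N9. N1 and N8 are joined by a double bond, and N8 bears the vinyl group. In the products the former H6 is bonded to N1 and N9 is bonded to N8. So H6-N1 forms and N9-N8 forms, while N6-H6 breaks and C3-N9 breaks. C3-N6 rises to a double bond, and N8-N1 drops to a single bond. The reacting atoms N1, N8, N9, C3, N6 and H6 make up a ring of six atoms at the transition state.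

From there the forecaster reasoned about the balance of bonds. It reasoned that a single bond from carbon to nitrogen and a pi bond between two nitrogens would be spent. It reasoned that a single bond between two nitrogens and a pi bond from carbon to nitrogen would be gained, and that the hydrogen would merely exchange one nitrogen for another. The forecaster thought the two sides should therefore be roughly balanced in energy. For the barrier, the forecaster argued that a six-centre transfer which has to break a sigma bond to carbon should be demanding without being extreme. The forecaster concluded from the balanced energies that the transition state would be central. It expected the hydrogen to stand about equally distant from N6 and N1, with the distance to N1 guessed slightly the longer of the two.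

The RGD1 data set gives the saddle point and the energies: electronic energies at B3LYP-D3/TZVP in the gas phase, each side as the set optimised it, each molecule on its own. Ours, on the set's geometries, are the bond orders (Wiberg, IAO basis) and the IAO charges, at B3LYP-D3(BJ)/def2-SVP. The set assigned the saddle point to this reaction with a trained classifier, and it reports no path followed from it at a DFT level.

Take the hydrogen to begin with. The optimised saddle point has an H6-N1 distance of 1.15 Å at the transition state. On that length, the forecast of 1.30 Å for H6-N1 was 0.15 Å too long, which counts as a hit. On the other side of the hydrogen, the same structure shows an N6-H6 distance of 1.49 Å. The forecast of 1.28 Å for N6-H6 was 0.21 Å too short.

The two heavy-atom bonds of the ring come next. The geometry places an N9-N8 distance of 1.85 Å beside a C3-N9 distance of 1.72 Å. Bond orders tell how much bonding these distances carry: the bond order of H6-N1 at the transition state, 0.59, and that of N9-N8, 0.55, are about the same. For the two breaking bonds, the bond order of N6-H6 at the transition state, 0.32, is smaller than that of C3-N9, 0.64.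

How far has each bond come between the reactant picture and the product picture? For the transfer of the hydrogen, H6-N1 stands at 65% of its change in bond order at the transition state, and N6-H6 stands at 66% of its change in bond order. For the heavy atoms, N9-N8 stands at 56% of its change in bond order, and C3-N9 stands at 35% of its change in bond order. H6-N1 is further along than C3-N9 at the transition state. The spread among the bonds is gathered in a synchronicity of 0.88 at the transition state. Over the whole set, on average the four forming and breaking bonds stand at 55% of their change in bond order at the transition state. As to where the saddle point stands between the two sides, the blind forecast that the transition state would be central holds: this is a central transition state.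

Now the energies. Between reactants and products the data set has a 14.2 kcal/mol reaction energy. At this level, with each molecule on its own, the set puts the step further uphill than the rough balance that was forecast. For the back reaction it has a reverse barrier of 32.8 kcal/mol above the separate products. In the forward direction the calculation finds a barrier of 46.9 kcal/mol above the separate reactants. Against that height, the blind forecast of 32.0 kcal/mol for the barrier was 14.9 kcal/mol too low.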